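How far apart do two kinds of calculation put the barrier of this step, and what do I allow for on a next step of its kind? Let us start from the drawing: `CC[C@H]1[C@H]([N+](=O)[O-])[C@@:2]2(C)[N:9]=[CH:3][C@@H:5]1[N:1]=[N:8]2>>CC[C@H]1[C@H]([N+](=O)[O-])[C:2](C)=[N:9][CH:3]=[CH:5]1.[N:1]#[N:8]`. As drawn, from left to right, this step is a retro-Diels-Alder loss of dinitrogen from the bicyclic adduct of an azine and an alkene. Look at what sits on the reacting carbons. C2 is a bridgehead with a methyl group and no hydrogen, and the ring carbon next to it bears the nitro group. C5, the other bridgehead, carries one hydrogen, and the ring carbon next to it bears the ethyl group. Three bridges of two atoms each join C2 and C5: N8 and N1, linked by a double bond; N9 and C3, also linked by a double bond; and the two substituted ring carbons. Now the changes. C2-N8 breaks and N1-C5 breaks, and N1 and N8 leave as dinitrogen, held by a triple bond. C2-N9 rises to a double bond, C3-N9 drops to a single bond, and C5-C3 rises to a double bond. The new product is a single six-membered ring with N9 as its one nitrogen, and C2 and C5 each now bear three neighbours. Counted from the reactant at its lowest located minimum: electronic energies, gas phase, geometries from B3LYP-D3(BJ)/def2-SVP throughout. From B3LYP-D3(BJ)/def2-SVP to ωB97M-V/def2-TZVP this step's barrier goes from 6.4 kcal/mol to 10.0 kcal/mol: by +3.6 kcal/mol. Over 376 steps of the class, computed alike, that change has a median of +3.3 kcal/mol; its middle eight tenths run from +2.8 kcal/mol to +3.8 kcal/mol: this step lies inside that span. The barrier at ωB97M-V/def2-TZVP of a next step computed alike is estimated by its barrier at B3LYP-D3(BJ)/def2-SVP with the class's median added, give or take 0.5 kcal/mol: in the class itself that held for eight of ten or more of the steps. With nothing added this step's barriers at B3LYP-D3(BJ)/def2-SVP and at ωB97M-V/def2-TZVP lie 3.6 kcal/mol apart; the sum with the median, 9.7 kcal/mol, is 0.3 kcal/mol off, within the allowance. The 376 steps counted include this step.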